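How does this hydrogen move along the fluorinated diene, and how high is the climb?

Let us begin with what the drawing shows: `CO/[CH:8]=[CH:5]/[C:4](F)=[CH:1]\[CH3:2]>>CO[CH2:8]/[CH:5]=[C:4](/F)[CH:1]=[CH2:2]`. A methyl carbon, C2, stands at one end of the chain and carries H2. At the other end stands C8, which bears the methoxy group. Fluorine sits on C4, in the middle of the chain C2-C1-C4-C5-C8. In the reactant, C1-C4 and C5-C8 are drawn as the double bonds.

As drawn, from left to right, this step is a [1,5]-sigmatropic hydrogen shift.

H2-C8 forms and H2-C2 breaks. C1-C4 drops to a single bond, C5-C8 drops to a single bond, C2-C1 rises to a double bond and C4-C5 rises to a double bond.

From these structures the forecaster reasoned that nothing in the substituents would make the hydrogen transfer stepwise. It thought the fluorine on C4 would polarise the diene mildly and would create no discrete intermediate, so the path should run in a single stage. The forecaster expected the breaking of H2-C2 and the forming of H2-C8 to proceed in step. That should leave the hydrogen roughly half-transferred at a central transition state. The forecaster reasoned that the barrier would come from stretching the transferring hydrogen away from carbon, and that the methoxy group on C8 would lower it a little.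

Now let us walk along the path. The level is B3LYP-D3(BJ)/def2-SVP in the gas phase, the energies are given in electronic energy and a barrier is counted from the minimum at the reactant end of the path, unless something else is named. Bond orders are Wiberg bond orders in the IAO basis and charges are IAO charges.

Start with H2 between C2 and C8, where at 23% of the stretch of the path in which the bonds change, the electronic energy at B3LYP-D3(BJ)/def2-SVP in the gas phase is 25.8 kcal/mol above the minimum at the reactant end of the path, with H2-C8 at 1.80 Å (bond order 0.11), H2-C2 at 1.14 Å (0.83).

Where does the transition state lie on that stretch? 50% of the stretch of the path in which the bonds change lies before the transition state. The blind forecast that the transition state would be central holds: early or late is judged here by the bond orders: on average the two forming and breaking bonds have come 53% of their way at the transition state (early under 40%, late over 60%), which makes it central; the place on the way, in per cent of the stretch, is a second measure.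

Do H2-C2 and H2-C8 change together or one after the other? H2-C2 has made half of its change by 48% of the stretch of the path in which the bonds change, and H2-C8 has made half of its change by 49% of that stretch. H2-C2 and H2-C8 are about equally far along at the transition state. On the sequence of the two bonds, the blind forecast that the two bonds would change together along the path is left without a verdict here.

How high is the climb? The calculation finds a 42.5 kcal/mol barrier above the minimum at the reactant end of the path, in electronic energy at ωB97M-V/def2-TZVP//B3LYP-D3(BJ)/def2-SVP in the gas phase, alongside a 38.5 kcal/mol barrier above the minimum at the reactant end of the path, in electronic energy at B3LYP-D3(BJ)/def2-SVP in the gas phase. The blind forecast of 34.0 kcal/mol for the barrier in electronic energy above the minimum at the reactant end of the path at B3LYP-D3(BJ)/def2-SVP in the gas phase lies 4.5 kcal/mol under the calculated value. For the profile as a whole, the blind forecast that the path would run in one stage holds: the path has a single stage.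

Return to H2-C8 and H2-C2, where at 98% of the stretch of the path in which the bonds change, the electronic energy at B3LYP-D3(BJ)/def2-SVP in the gas phase is 22.8 kcal/mol above the minimum at the reactant end of the path, with H2-C8 at 1.11 Å (bond order 0.88), H2-C2 at 1.99 Å (0.05).

The point at 98% of that stretch is not the path's end: its energy stands 13.0 kcal/mol above the minimum at the product end of the path. Across the step the calculation gives a reaction energy that comes to 9.8 kcal/mol between the minima at the two ends of the path, in electronic energy at B3LYP-D3(BJ)/def2-SVP in the gas phase.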